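`Clc1ccc([C:7]([C@](Cn2cncn2)([OH:3])C2CCCC2)=[O:8])cc1.[IrH+:1]<-1<-2<-3<-4<-5([N:9](CC[NH2:4]5)S(C)(=O)=[O:5])<-[cH]5[cH]4[cH-]1[cH]3[cH]25`

The chlorophenyl ring, the triazole, the cyclopentyl ring, the hydroxyl group carrying H3 and the cyclopentadienyl ring on iridium all sit on both sides of this step unchanged. You asked what it costs this ketone to take up a hydride and a proton from the iridium complex, and the answer begins with the drawing.

`Clc1ccc([C:7]([C@](Cn2cncn2)([OH:3])C2CCCC2)=[O:8])cc1.[IrH+:1]<-1<-2<-3<-4<-5([N:9](CC[NH2:4]5)S(C)(=O)=[O:5])<-[cH]5[cH]4[cH-]1[cH]3[cH]25>>Clc1ccc([C@H:7]([C@](Cn2cncn2)([OH:3])C2CCCC2)[OH:8])cc1.[Ir+:1]<-1<-2<-3<-45(<-[cH]6[cH-]4[cH]3[cH]1[cH]26)[N:9](S(=[O:5])(=O)C)CC[NH:4]5`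

What happens here is the reduction of a carbonyl group by an iridium hydride and the amine bound beside it. As the drawing has it, C7-H1 and O8-H4 form, and Ir1-H1 and N4-H4 break. The ligands of Ir1 at the start include cyclopentadienyl and a mesylated ethylenediamine, and the charges drawn on the metal and on its ring cancel, and the complex is neutral. Ir1 carries the hydride H1 as well, and N4 of the chelate carries H4. C7 is the carbonyl carbon, O8 is its oxygen, and its other neighbours are the aromatic ring and a quaternary carbon bearing the hydroxyl group. O5 sits on the sulfur attached to N9. The two molecules lie together as a single complex at the start and at the end. A neural network potential named OrbMol v2 gave both geometries and energies. In the arrangement computed, the aromatic ring on C7 faces the ring ligand of Ir1.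

The forecaster was given the structures, the type of step, the method and a remark on the start, but no number. The forecaster pictured H1 and H4 moving to the carbonyl in a single asynchronous outer-sphere step, hydride first, with H4 staying largely on N4 until late because O8 grew strongly basic as C7 took H1. It judged that the unsubstituted cyclopentadienyl ring and the electron-withdrawing mesyl group on N9 made the hydride less eager, while the para chlorine activated the aryl ketone and the aryl ring offered a mild attractive contact. It weighed the crowded quaternary neighbour of C7 against a hydrogen bond from H3 to O5 that organised the assembly, and noted that this bond was already present at the start and gave little selective stabilisation. Counting from a pre-bound minimum, it settled on a barrier that was low but not negligible. It set the lost carbonyl conjugation and metal-hydrogen bond against the new carbon-hydrogen and oxygen-hydrogen bonds and an amido metal stabilised by nitrogen donation, with the new alcohol held to N4, and reckoned the step slightly downhill. At the saddle point it pictured a fairly central, slightly early hydride transfer, with the metal-hydride bond stretched and C7-H1 still long.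

Now to your question.

OrbMol v2 was fitted to ωB97M-V/def2-TZVPD, and a small network trained at this level on similar steps corrected its electronic energies. The electronic energies hold no zero-point energy, and a hydrogen moves in this step. Gas-phase electronic energy is meant, counted from the starting minimum. The step has an activation barrier of 28.9 kcal/mol. A single conformer and arrangement of the partners was followed, and a lower one is not ruled out. On the barrier the forecaster offered 9.0 kcal/mol, which is 19.9 kcal/mol too low. The end lies 6.8 kcal/mol above the start, which leaves 22.1 kcal/mol for the reverse step. The guess for end minus start, -3.0 kcal/mol, came out 9.8 kcal/mol too low.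

Take the hydride first. The hydride still bridges metal and carbon at the saddle point, nearer to carbon, while the proton is on the move. Ir1-H1 runs from 1.57 Å at the outset to 1.88 Å at the top, and on Ir1-H1 in the transition structure the forecaster named 1.72 Å, which is 0.16 Å too short. C7-H1 goes from 1.28 Å at the top to 1.10 Å at the finish, and the guess of 1.52 Å for C7-H1 at the saddle lay 0.24 Å too long. Then follow the proton. At the outset N4-H4 is 1.02 Å, at the top 1.18 Å, and O8-H4 is 0.97 Å at the finish. The saddle-point length of O8-H4 is left out, as the method fixes it less well. The carbonyl group answers along the way. O8-C7 moves from 1.21 Å through 1.31 Å at the top to 1.42 Å. The angle Ir1-H1-C7 measures 145° at the top, and the angle N4-H4-O8 measures 163° at the top. The chelate takes part as well. Ir1-N4 is 2.12 Å at the outset, 2.08 Å at the top and 1.92 Å at the finish, and at the outset Ir1-N9 is 2.11 Å, at the top 2.07 Å, at the finish 2.02 Å. The hydroxyl group on the quaternary carbon stays in the picture to the end. At the outset the distance H3···O5 is 1.8 Å, at the top 2.1 Å, at the finish 2.1 Å.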